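`Fc1cc(F)cc([C:9]#[CH:5])c1.C1CO[BH:1]O1`

Two bonds form, C9-B1 and C5-H1, and one breaks, B1-H1, in `Fc1cc(F)cc([C:9]#[CH:5])c1.C1CO[BH:1]O1>>Fc1cc(F)cc([C:9](=[CH2:5])[B:1]2OCCO2)c1`. As drawn, from left to right, this step is a hydroboration of an alkyne by a free monomeric borane, boron and hydrogen adding to one side over four centres. Let us read the two sides slowly. B1 ends up on C9, the carbon that carries the difluorophenyl ring, and H1 ends up on C5, the terminal carbon. The five-membered ring of the borane comes through intact, and the C9-C5 triple bond is drawn double on the product side.

How high is the saddle point between these two ends? From which starting point do we count it? How far does the number move if we hold the structures and swap the method, and how far if we wrap a continuum around the molecules?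

Before any number goes on the board, we fix our terms: the setting, unless another is named: electronic energy, ωB97M-V/def2-TZVP//B3LYP-D3(BJ)/def2-SVP, the gas phase, with a barrier measured from the separated molecules. Under these terms, the calculation finds a 34.1 kcal/mol barrier above the separated molecules, in electronic energy at ωB97M-V/def2-TZVP//B3LYP-D3(BJ)/def2-SVP in the gas phase.

Now the starting point. Our two molecules also meet in a complex, the minimum at the reactant end of the path, and that gives us a second place to start. That minimum gives the same saddle point a 39.1 kcal/mol barrier above the complex of the two partners, in electronic energy at ωB97M-V/def2-TZVP//B3LYP-D3(BJ)/def2-SVP in the gas phase. Let us also ask how far apart the two starting points lie. Counted from the complex of the two partners the barrier in electronic energy at B3LYP-D3(BJ)/def2-SVP in the gas phase is 7.0 kcal/mol higher than counted from the separated molecules. One caution: in a basis of this size each partner borrows the other's basis functions once the two are close, which lowers the complex and the transition state by a few kcal/mol against the separated molecules (basis-set superposition).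

Next on the board go the other methods. Keeping the structures of the saddle point and of the minima on both sides as B3LYP-D3(BJ)/def2-SVP gave them, the barrier in electronic energy above the separated molecules in the gas phase is 30.7 kcal/mol at B3LYP-D3(BJ)/def2-SVP, 36.8 kcal/mol at B3LYP-D3(BJ)/def2-TZVP, 23.8 kcal/mol at PBE0-D3(BJ)/def2-SVP and 34.1 kcal/mol at ωB97M-V/def2-TZVP. Two differences get a line of their own, each taken against the geometry's own level. The first concerns the basis set: from B3LYP-D3(BJ)/def2-SVP to B3LYP-D3(BJ)/def2-TZVP//B3LYP-D3(BJ)/def2-SVP the barrier, counted from the separated molecules, rises by 6.1 kcal/mol; both barriers are in electronic energy in the gas phase. The second concerns the functional: from B3LYP-D3(BJ)/def2-SVP to PBE0-D3(BJ)/def2-SVP//B3LYP-D3(BJ)/def2-SVP the barrier, counted from the separated molecules, falls by 6.9 kcal/mol; both barriers are in electronic energy in the gas phase.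

Last comes the surrounding medium, and we ask what a continuum does to the count. Take acetonitrile: at B3LYP-D3(BJ)/def2-SVP, in electronic energy, a conductor-like polarizable continuum model of acetonitrile in place of the gas phase moves the barrier, counted from the separated molecules, by 0.3 kcal/mol: the two values count as about the same. The second model of that solvent gives its own entry: at B3LYP-D3(BJ)/def2-SVP, in electronic energy, the SMD (solvation model based on density) continuum model of acetonitrile in place of the gas phase moves the barrier, counted from the separated molecules, by 0.4 kcal/mol: the two values count as about the same. Toluene comes next: at B3LYP-D3(BJ)/def2-SVP, in electronic energy, a conductor-like polarizable continuum model of toluene in place of the gas phase moves the barrier, counted from the separated molecules, by 0.2 kcal/mol: the two values count as about the same. Its second model completes the row: at B3LYP-D3(BJ)/def2-SVP, in electronic energy, the SMD (solvation model based on density) continuum model of toluene in place of the gas phase moves the barrier, counted from the separated molecules, by 0.3 kcal/mol: the two values count as about the same.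

Where does the step lead? The step shows a reaction energy of -45.1 kcal/mol between the minima at the two ends of the path, in electronic energy at B3LYP-D3(BJ)/def2-SVP in the gas phase. The path also shows a reaction energy of -44.0 kcal/mol between the minima at the two ends of the path, in electronic energy at ωB97M-V/def2-TZVP//B3LYP-D3(BJ)/def2-SVP in the gas phase.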